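What did the forecaster have in front of it? It had the structures, the bonds that change, the level and the medium, and it had no number from the calculation. Let us put the same drawing on the board and read it the same way: `C[S:4][O:3][C:2]1([C:1]#[C:6]C#N)CCC1>>C[S@:4](=[O:3])[C:6](C#N)=[C:1]=[C:2]1CCC1`. The step drawn here, read from left to right, is a [2,3]-sigmatropic rearrangement of a propargylic sulfenate to an allenyl sulfoxide.

We walk along the left-hand structure. A methyl group sits on S4, S4 is bonded to O3, and O3 is bonded to C2. That carbon is a member of a four-membered ring. It also carries the alkyne, with C1 next to it and C6 at the far end, and the cyano group hangs on C6. On the right-hand side, S4 is bonded to C6, which still carries the cyano group, and O3 is drawn doubly bonded to S4. C6, C1 and C2 now make up an allene that ends in the ring carbon. We write S4, O3, C2, C1 and C6 in a loop on the board, joined as the two drawings join them. C6-S4 forms and C2-O3 breaks in the same step. As drawn, O3-S4 rises to a double bond, C1-C2 rises to a double bond, and C6-C1 drops from a triple to a double bond.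

Now the forecaster's reasoning. The forecaster reasoned, mistakenly, that the cyano group should make C6 electrophilic, when in fact that group makes the other alkyne carbon, C1, the electrophilic one. It reasoned that the fully substituted C2 should bear positive character well as the oxygen departs. The forecaster thought the driving force large, with a weak sulfur-oxygen single bond trading up to a strong sulfoxide bond. The forecaster expected an early transition state from that driving force, with the breaking bond only moderately stretched and the forming bond still long. Then the forecaster guessed a value for the barrier and for each of the two distances.

Geometry comes next on our board, and energy comes at the end. Take the bond that has to break. In the optimised structures we find a C2-O3 distance of 1.42 Å at the reactant end of the path and a C2-O3 distance of 1.92 Å at the transition state. The forecast of 1.95 Å for C2-O3 came out 0.03 Å too long, which counts as a hit.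

Now the new bond at the other end of the loop. Here the calculation has a C6-S4 distance of 1.90 Å at the product end of the path and a C6-S4 distance of 2.33 Å at the transition state. The forecast of 2.45 Å for C6-S4 came out 0.12 Å too long, which counts as a hit.

Distances tell us where the atoms stand, and we want the bonding as well. Bond orders are Wiberg bond orders in the IAO basis and charges are IAO charges, at B3LYP-D3(BJ)/def2-SVP. On the forming side we read C6-S4 with a bond order of 0.36 at the transition state, and on the breaking side C2-O3 with a bond order of 0.42. The remaining bonds of the loop appear at the saddle point as C1-C2 with a bond order of 1.38, O3-S4 with a bond order of 1.14 and C6-C1 with a bond order of 2.19. C6-S4 stands at 49% of its change in bond order, and C2-O3 stands at 56% of its change in bond order. The two forming and breaking bonds have made 53% of their change in bond order on average. The blind forecast that the transition state would be early does not hold: this is a central transition state. The path has a single stage.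

Where does the electron density go meanwhile? The oxygen and the sulfur are the two atoms we circle, each with its reactant value beside its saddle-point value. At sulfur the calculation has S4 with a charge of 0.33 e at the reactant end of the path and S4 with a charge of 0.71 e at the transition state. At oxygen it has O3 with a charge of -0.49 e at the reactant end of the path and O3 with a charge of -0.66 e at the transition state.

That leaves the energies. The level is ωB97M-V/def2-TZVP//B3LYP-D3(BJ)/def2-SVP in the gas phase, the energies are given in electronic energy and a barrier is counted from the minimum at the reactant end of the path, unless something else is named. For the whole step we arrive at a reaction energy that comes to 1.2 kcal/mol between the minima at the two ends of the path, in electronic energy at ωB97M-V/def2-TZVP//B3LYP-D3(BJ)/def2-SVP in the gas phase. At this level and between these minima, the step falls short of the large driving force that the forecaster guessed.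

What does a surrounding medium do to the climb? The barrier, counted from the reactant at its lowest located minimum, moves by 0.7 kcal/mol on the way from the gas phase into the SMD (solvation model based on density) continuum model of acetonitrile, at B3LYP-D3(BJ)/def2-SVP, in electronic energy: the two values count as about the same. The barrier, counted from the reactant at its lowest located minimum, moves by 0.2 kcal/mol on the way from the gas phase into the SMD (solvation model based on density) continuum model of toluene, at B3LYP-D3(BJ)/def2-SVP, in electronic energy: the two values count as about the same.

Now the height of the climb itself, method by method. On the geometries optimised at B3LYP-D3(BJ)/def2-SVP, the saddle point's and those of the minima on both sides, the barrier in electronic energy above the minimum at the reactant end of the path in the gas phase comes to 21.7 kcal/mol at B3LYP-D3(BJ)/def2-SVP, 29.0 kcal/mol at M06-2X/6-31G(d), 16.7 kcal/mol at PBE0-D3(BJ)/def2-TZVP, 25.5 kcal/mol at ωB97X-D/6-311+G(d,p) and 22.7 kcal/mol at ωB97M-V/def2-TZVP. The blind forecast of 14.0 kcal/mol for the barrier in electronic energy above the minimum at the reactant end of the path at ωB97M-V/def2-TZVP//B3LYP-D3(BJ)/def2-SVP in the gas phase came out 8.7 kcal/mol too low. By experiment this kind of rearrangement runs downhill, even where a calculation makes it uphill: in solution, propargylic sulfenates as a rule turn wholly into the allenyl sulfoxides.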